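Two bonds have to break in `CO[C:3]1=[CH:2][C@@H:1](c2ccccc2)[O:7][C:5](=O)[CH2:6]1>>CO[C:3](/[CH:2]=[CH:1]\c1ccccc1)=[CH2:6].O=[C:5]=[O:7]`: C6-C5 and C1-O7. As drawn, from left to right, this step is a retro-hetero-Diels-Alder loss of carbon dioxide from a 3,6-dihydro-2-pyranone to a diene.

The reactant is a cyclic ester with six ring atoms, five carbons and one oxygen. C3 carries a methoxy group and is double-bonded to C2, which carries one hydrogen. C1 carries the phenyl group and one hydrogen, is a stereocentre as drawn, and is bonded to the ring oxygen O7. O7 is bonded to the carbonyl carbon C5, and C5 to the methylene carbon C6, which closes the ring at C3.

Cutting C6-C5 and C1-O7 opens the ring at two places and gives two separate molecules. No new bond joins atoms that were apart in the reactant; each new double bond lies between atoms that were already neighbours. One product is carbon dioxide, built from C5, O7 and the carbonyl oxygen. O7-C5 rises to a double bond, and C5 ends up bonded to its two oxygens alone. The other product is the open-chain diene, with the four carbons C6, C3, C2 and C1 in a row. C6-C3 rises to a double bond, and C6 becomes a methylene end with two hydrogens. C3-C2 drops to a single bond. C2-C1 rises to a double bond, drawn with C3 and the phenyl group on the same side, and C1 is a stereocentre no longer.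

Reaction energies are differences between the separate, relaxed molecules of the two sides; the two levels differ in how the energy is computed, not in the structures: the geometries are those of B3LYP-D3(BJ)/def2-SVP; all energies are electronic energies in the gas phase. From B3LYP/def2-SVP to B3LYP-D3(BJ)/def2-SVP this step's reaction energy goes from -1.9 kcal/mol to 3.6 kcal/mol: the reaction energy shifts by +5.5 kcal/mol; so the reaction energy changes sign with the level. Among the 492 steps counted for this class, the shift has its median at +4.3 kcal/mol; +3.6 kcal/mol to +5.9 kcal/mol holds eight of ten; this step is among those counted and lies inside that span. Given a further step of the class, add 4.3 kcal/mol to the value at B3LYP/def2-SVP, and the result estimates that step's reaction energy at B3LYP-D3(BJ)/def2-SVP, allowing 1.6 kcal/mol, as far as that span reaches from the median; it is the shift's spread that the margin measures: how near either level comes to the true value is another matter. On this step: -1.9 kcal/mol plus 4.3 kcal/mol gives 2.4 kcal/mol, where B3LYP-D3(BJ)/def2-SVP gives 3.6 kcal/mol; the difference, 1.2 kcal/mol, is inside the margin.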